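Let us start with what stands on the board. One partner is `[CH-:2]=[N+:1]=[CH2:5]`: three heavy atoms in a row, with N1 in the middle carrying the formal positive charge, C2 at one end carrying the formal negative charge and a single hydrogen, and C5 at the other end as a methylene group. The other partner is `N[CH:4]=O`: C4 is a carbonyl carbon, and on it sit an amino group, the oxygen and the hydrogen H4. The product is `N[C:4](=O)[CH2:5][N:1]=[CH2:2]`. We read the changes off these drawings. C5-C4 forms, so the methylene end becomes attached to the carbonyl carbon. C4-H4 breaks, and C2-H4 forms, so the hydrogen of C4 ends up on the far carbon of the three-atom unit. The amino group and the oxygen stay on C4 throughout. If we trace the reacting atoms round, C2, N1, C5, C4 and H4, we get a ring of five atoms at the transition state.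

That leaves us with several questions. Is there one stage here or several? Where on the path does the transition state lie? How far have the two new bonds come at that point? And how high is the climb?

On the course of the path, the path runs in one stage. Before we put any numbers up we fix our conventions: the bond orders are of Wiberg's kind, in the IAO basis, and what follows is electronic energy at B3LYP-D3(BJ)/def2-SVP in the gas phase wherever nothing else is named, with each barrier counted from the complex of the two partners.

Now we walk along the path and stop at the top. What we want to look at there is H4 between its two carbons, and the distance from C5 to C4. The calculation finds that at 46% of the stretch of the path in which the bonds change the electronic energy at B3LYP-D3(BJ)/def2-SVP in the gas phase is 30.4 kcal/mol above the complex of the two partners, with C2-H4 at 1.53 Å (bond order 0.35), C5-C4 at 2.21 Å (0.33), C4-H4 at 1.30 Å (0.57). As for the position of this point, judged by how far the bond changes have come, the transition state is early. For the two new bonds, at the transition state, C2-H4 and C5-C4 are about equally far along.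

The height of the climb comes out as a barrier of 30.4 kcal/mol in electronic energy above the complex of the two partners at B3LYP-D3(BJ)/def2-SVP in the gas phase. On the same geometries, the second method gives a barrier of 31.9 kcal/mol in electronic energy above the complex of the two partners at ωB97M-V/def2-TZVP//B3LYP-D3(BJ)/def2-SVP in the gas phase.

We go on past the top, toward the product end. The things to look at next are the same three: on which carbon does H4 now sit, what remains between it and C4, and where does the carbon-carbon contact stand? The calculation finds that at 75% of the stretch of the path in which the bonds change the electronic energy at B3LYP-D3(BJ)/def2-SVP in the gas phase is -0.1 kcal/mol above the complex of the two partners, with C2-H4 at 1.12 Å (bond order 0.87), C5-C4 at 2.04 Å (0.70), C4-H4 at 1.96 Å (0.06).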